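Let us put on the board what the forecaster could see and what it could not. It had the two drawn molecules, the list of bonds that change, the method and the medium. It had no energy, no geometry and no bond order from any calculation. The whole reaction is `CC[C:5]#[N+:8][N-:2]C.C[C:3]#[C:7]Br>>CC[c:5]1[n:8][n:2](C)[c:3](C)[c:7]1Br`, and partner A is `CC[C:5]#[N+:8][N-:2]C`, which bears N2, C5 and N8, and partner B is `C[C:3]#[C:7]Br`, which bears C3 and C7.

We read the drawing together. In partner A the chain runs from C5 through N8 to N2; C5 carries an ethyl group and N2 carries a methyl group. In partner B the triple bond joins C3, with its methyl group, to C7, with its bromine atom. C5-C7 forms and N2-C3 forms, and with these a ring closes. The product `CCc1nn(C)c(C)c1Br` is a five-membered ring with two adjacent nitrogen atoms.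

Now the forecast, told briefly. The forecaster reasoned that the two partners have a favourable orbital match, and that the climb should therefore be moderate. It thought that an internal alkyne with a bromine atom on it would cost somewhat more than the simplest alkynes. The forecaster expected the ring closure to release a great deal of energy, so the saddle point should lie toward the reactant side. On the two new bonds, the forecaster argued that bromine would make C7 the better electrophilic end of the alkyne, and that C5 would be the nucleophilic end of the other molecule. The contact between these two carbons was therefore expected to be the tighter one. The contact between N2 and C3 was expected to be the longer one, since the forecaster thought that the two methyl groups there would get in each other's way.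

We turn to the optimised saddle point and begin with geometry. Between the two carbon atoms we find C5-C7 at 2.38 Å at the transition state. The forecast of 2.20 Å for C5-C7 was 0.18 Å too short. For scale, the finished ring has C5-C7 at 1.42 Å at the product end of the path. On the nitrogen side, the same saddle point has N2-C3 at 2.52 Å at the transition state. For that distance, the forecast of 2.50 Å for N2-C3 was 0.02 Å too short, which counts as a hit. The ring then shows N2-C3 at 1.36 Å at the product end of the path.

Distances tell us where the atoms are; next we ask how much bonding is there. A word on definitions: the charges are IAO charges and the bond orders are of Wiberg's kind, in the IAO basis, at B3LYP-D3(BJ)/def2-SVP. With that settled, the bond order of C5-C7 at the transition state, 0.19, and that of N2-C3, 0.16, are about the same. The triple bond of partner B appears with a bond order of 2.58 for C7-C3 at the transition state, and in partner A we see a bond order of 2.13 for C5-N8. As for the two new bonds, C5-C7 has covered 15% of the way to its product bond order, and N2-C3 has covered 13% of the way to its product bond order. The calculation also assigns a synchronicity of 0.91 at the transition state, and the path runs in one stage. As to where the saddle point sits along the way, the blind forecast that the transition state would be early holds: this is an early transition state.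

What remains on the board is the energy. Our convention: the level is ωB97M-V/def2-TZVP//B3LYP-D3(BJ)/def2-SVP in the gas phase and the energies are given in electronic energy, unless something else is named; a barrier is counted from the complex of the two partners. Across the whole step the computed result is a -112.8 kcal/mol reaction energy in electronic energy between the minima at the two ends of the path at ωB97M-V/def2-TZVP//B3LYP-D3(BJ)/def2-SVP in the gas phase. For the climb itself we obtain a barrier in electronic energy above the complex of the two partners at ωB97M-V/def2-TZVP//B3LYP-D3(BJ)/def2-SVP in the gas phase that comes to 12.7 kcal/mol. Against this number, the blind forecast of 14.0 kcal/mol for the barrier in electronic energy above the complex of the two partners at ωB97M-V/def2-TZVP//B3LYP-D3(BJ)/def2-SVP in the gas phase was 1.3 kcal/mol too high, which counts as a hit.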